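How far along its path does the saddle point of this step lie, how does that go with the reaction energy, and does the step stand with its class?

The groups on and next to the reacting atoms can be read off the reactant as drawn, `CN(C)C(=O)[C:6]1=[CH:1][C@H:2]2[O:7][C:3](=O)[C@:9]1(C(F)(F)F)[CH:11]=[CH:10]2`. C9 carries a trifluoromethyl group and is one end of C9-C3, a bond that must break. C6, joined to C9, carries the dimethylamide group through that group's carbonyl carbon. C3 carries a carbonyl oxygen and is joined to O7. C2 carries one hydrogen and is bonded to O7, C1 and C10. C1, C10 and C11 each carry one hydrogen.

The reaction as drawn is `CN(C)C(=O)[C:6]1=[CH:1][C@H:2]2[O:7][C:3](=O)[C@:9]1(C(F)(F)F)[CH:11]=[CH:10]2>>O=[C:3]=[O:7].CN(C)C(=O)[c:6]1[c:9](C(F)(F)F)[cH:11][cH:10][cH:2][cH:1]1`. The step drawn here, read from left to right, is a retro-Diels-Alder loss of carbon dioxide from the bicyclic adduct of a 2-pyrone and an alkyne.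

The bicyclic skeleton of the reactant holds three six-membered rings. Its two bridgehead atoms are C2 and C9, and three bridges of two atoms each run between them: C1 and C6, C10 and C11, O7 and C3. Two bonds break, C9-C3 and C2-O7, and the step joins no atoms that were separate in the reactant. The breaking of these two bonds frees the bridge of O7 and C3, which carries the carbonyl oxygen on C3, as carbon dioxide, `O=[C:3]=[O:7]`. O7-C3 rises to a double bond.

The remaining atoms C6, C9, C11, C10, C2 and C1, in that order around the ring, make up the benzene ring of the second product, `CN(C)C(=O)[c:6]1[cH:1][cH:2][cH:10][cH:11][c:9]1C(F)(F)F`. In the reactant C6-C1 and C11-C10 are drawn as double bonds, and C9-C6, C9-C11, C10-C2 and C2-C1 as single bonds; in the product all six are bonds of the benzene ring. C9 has four bonds to carbon in the reactant, to C3, C6, C11 and the carbon of the trifluoromethyl group, and three in the product. C2 goes from bonds to O7, C1, C10 and hydrogen to bonds to C1, C10 and hydrogen. The dimethylamide group on C6 and the trifluoromethyl group on C9 stay on their atoms, which are neighbours in the product ring.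

Which values does the path give for C9-C3 and C2-O7 at the saddle point?

Counted from the minimum at the reactant end of the path, the energies are electronic, at B3LYP-D3(BJ)/def2-SVP in the gas phase; how far a bond has come is measured by the share made of its change in Wiberg bond order from end to end of the path. 13.8 kcal/mol is the barrier, -55.3 kcal/mol the reaction energy. The saddle point has C9-C3 at 1.77 Å (bond order 0.63) and C2-O7 at 1.92 Å (bond order 0.44). On the mean the two breaking bonds have come 39% of their way at the saddle point; the 372 steps of its class computed alike show a median of 39%, eight of ten between 36% and 41%: this step lies inside that span. Halved at the median of their reaction energies, -53.4 kcal/mol, these steps show a median of 39% at the saddle points of the more downhill half and of 39% in the other half: within a point of each other: in this class the two halves do not part; this step is of the more downhill half. Its class beside two others computed alike, in the order of their median reaction energies; each gives that median and the median of how far the bonds have come at the saddle points: this step's class, 372 steps: -53.4 kcal/mol, 39%; a 1,3-dipolar cycloaddition of a diazo compound to a thiocarbonyl group, 64 steps: -21.1 kcal/mol, 32%; an uncatalysed transfer of two hydrogens from an alcohol to a carbonyl group, 133 steps: +6.0 kcal/mol, 51%. Over the steps of this step's class the bond in C9-C3's place is the further along at the saddle point in 0 of every 100, the one in C2-O7's place in 83; in 17 the two are level or no call can be made; in this step C2-O7 is the further along. A next step of this step's class has 3 points to allow for around the class's median: eight of ten or more of its steps keep within that.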